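`C/[N+:2]([CH2-:9])=[CH:4]\[C:5](C)=O.Cl[C:8]#[CH:3]>>C[N:2]1[CH2:9][CH:3]=[C:8](Cl)[C@@H:4]1[C:5](C)=O`

`C/[N+:2]([CH2-:9])=[CH:4]\c1ccccc1.Cl[C:8]#[CH:3]>>C[N:2]1[CH2:9][CH:3]=[C:8](Cl)[C@@H:4]1c1ccccc1`

One class holds both reactions shown: taken from left to right as drawn, either one is a 1,3-dipolar cycloaddition of an azomethine ylide to an alkyne.

Same in the acetyl member and the phenyl member: the alkyne on the left, with chlorine on C8 and hydrogen on C3, and the ylide frame, where N2 carries a methyl group, the methylene end C9 and a double bond to C4. Formal charges on the left: plus on N2, minus on C9. Each left-hand side is two separate molecules. Each right-hand side is one neutral molecule, a five-membered ring running N2, C9, C3, C8, C4 and back to N2. New on the right: two bonds, C4-C8 and C9-C3. Gone: no bond is lost outright, as every pair of atoms bonded on the left is still bonded on the right. C8-C3 is a triple bond on the left and a double bond on the right. C4-N2 is a double bond on the left and a single bond on the right. The one changed group: acetyl in the acetyl member, bonded through its carbonyl carbon C5, and phenyl in the phenyl member, bonded through a ring carbon. On both sides it sits directly on C4, one of the atoms that takes a new bond.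

The structures of reactants and products were optimised once, at B3LYP-D3(BJ)/def2-SVP, and both levels use them; a difference of 1.0 kcal/mol or less is too close to call; above that, the lower reaction energy is the more negative or less positive one; either member's reaction energy is a difference between the separate, relaxed molecules of the two sides: right-hand side less left-hand side; the four reaction energies are electronic energies, computed for the gas phase. For the reaction energy at B3LYP-D3(BJ)/def2-SVP the calculation returns -76.5 kcal/mol for the acetyl member and -91.9 kcal/mol for the phenyl member; the difference comes to 15.4 kcal/mol, and the lower value belongs to the phenyl member. The reaction energies at ωB97M-V/def2-TZVP are -80.2 kcal/mol (the acetyl member) and -96.9 kcal/mol (the phenyl member); the difference comes to 16.7 kcal/mol, and the lower value belongs to the phenyl member. Run the phenyl member's reaction forwards and the acetyl member's backwards, on paper: the energy of that exchange is the phenyl member's reaction energy less the acetyl member's. Putting ωB97M-V/def2-TZVP in place of B3LYP-D3(BJ)/def2-SVP shifts the acetyl member's reaction energy by -3.7 kcal/mol and the phenyl member's by -5.0 kcal/mol: the difference goes from -15.4 kcal/mol to -16.7 kcal/mol, a change of 1.3 kcal/mol. For this class the count runs over 876 pairs, which draw on 582 reactions: one reaction energy shifts by 3.6 kcal/mol and a pair's difference by 0.9 kcal/mol (median sizes); in eight pairs out of ten the difference changes by 2.0 kcal/mol at most; a lower member can be named at B3LYP-D3(BJ)/def2-SVP in 763 pairs: at ωB97M-V/def2-TZVP the same member is lower in 737, the other in 1, and the call is too close in 25; this pair is one of the pairs counted for the class. In the case of one more pair from this class, take the difference at ωB97M-V/def2-TZVP to be its value at B3LYP-D3(BJ)/def2-SVP: within 2.0 kcal/mol of that value eight times out of ten; the lower member stays the lower in 737 of 763 pairs that can be ranked; for a single reaction energy the median shift is 3.6 kcal/mol: at least twice a difference's 0.9 kcal/mol; what is measured is the change of level, not the error of either level. In this pair the difference changes by 1.3 kcal/mol, within the rule's 2.0 kcal/mol; at B3LYP-D3(BJ)/def2-SVP as at ωB97M-V/def2-TZVP, the lower reaction energy belongs to the phenyl member.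

How often such an estimate holds was counted on some computed cases of the class; for further cases it may hold less often.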